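On seeing the two structures, the forecaster thought of a cycloaddition in which a three-nitrogen unit adds across a carbon-carbon double bond. The drawn reaction is `N#CC[N:7]=[N+:5]=[N-:1].C/[CH:3]=[CH:9]/C=O>>C[C@H:3]1[N:1]=[N:5][N:7](CC#N)[C@@H:9]1C=O`, and partner A is `N#CC[N:7]=[N+:5]=[N-:1]`, which bears N1, N5 and N7, and partner B is `C/[CH:3]=[CH:9]/C=O`, which bears C3 and C9. Read off the drawing, N1-C3 forms and N7-C9 forms, and the product carries a ring of five atoms made up of N1, N5, N7, C9 and C3. N7 bears the cyanomethyl group, C3 bears the methyl group, and C9 bears the formyl group.

The forecaster reasoned that the formyl group would leave the alkene short of electrons. It reasoned that the main orbital interaction should therefore run from a filled orbital of the azide into an empty orbital of the enal. The filled orbital was mistakenly expected to weigh heaviest on the terminal nitrogen (in an azide it weighs heaviest on the substituted nitrogen), and the empty one was expected to weigh heaviest on the carbon remote from the carbonyl group. From this pairing the forecaster inferred that the bond at the terminal nitrogen should be the tighter of the two contacts at the saddle point. The methyl group was expected to stretch that contact somewhat, though the forecaster thought that this would leave the ordering of the two lengths as it stood. For the height of the barrier, the forecaster argued that the cyanomethyl group should make the azide a poorer donor and so push the climb upward. It reasoned further that the azide would have to bend and the alkene would have to pyramidalise before bonding could pay anything back. The cost of bringing two molecules together was expected to add to this. The forecaster judged that the s-trans form of the enal should bring no conformational penalty. From the two lengths it had in mind, the forecaster concluded that the saddle point would be central.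

The calculation locates a saddle point in which the reacting atoms form a ring of five atoms, with a single imaginary frequency of 391i cm-1, and the path runs in one stage. At the substituted nitrogen the optimised structure has an N7-C9 distance of 2.15 Å at the transition state. For this contact, the forecast of 2.32 Å for N7-C9 came out 0.17 Å too long. The other contact, at the terminal nitrogen, comes out as an N1-C3 distance of 2.05 Å. The forecast of 2.12 Å for N1-C3 came out 0.07 Å too long, which counts as a hit. For reference, the ring once closed shows an N7-C9 distance of 1.46 Å at the product end of the path and an N1-C3 distance of 1.48 Å.

How far has the bonding come at these distances? A convention is needed to answer that: the charges are IAO charges and the bond orders are of Wiberg's kind, in the IAO basis, at B3LYP-D3(BJ)/def2-SVP. On that footing, N7-C9 has made 32% of its change in bond order at the transition state, and N1-C3 has made 43% of its change in bond order. The computed summary is that on average the two forming bonds stand at 38% of their change in bond order, alongside a synchronicity of 0.87 at the transition state. Regarding the position of the saddle point along the path, the blind forecast that the transition state would be central does not hold: the transition state is early.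

The exchange of charge between the two molecules is also available from the same analysis: partner A has taken up 0.03 e of charge at the transition state.

What remains is the energy, and here too a convention comes before any value: energies are given in free energy (low modes after Grimme, 1 atm) at ωB97M-V/def2-TZVP//B3LYP-D3(BJ)/def2-SVP in the gas phase, unless something else is named, and a barrier is counted from the complex of the two partners. The ring closure has a reaction energy of -17.3 kcal/mol in free energy (low modes after Grimme, 1 atm) between the minima at the two ends of the path at ωB97M-V/def2-TZVP//B3LYP-D3(BJ)/def2-SVP in the gas phase. The climb to the saddle point is obtained as a barrier of 26.9 kcal/mol in free energy (low modes after Grimme, 1 atm) above the complex of the two partners at ωB97M-V/def2-TZVP//B3LYP-D3(BJ)/def2-SVP in the gas phase. On the height, the blind forecast of 28.0 kcal/mol for the barrier in free energy (low modes after Grimme, 1 atm) above the complex of the two partners at ωB97M-V/def2-TZVP//B3LYP-D3(BJ)/def2-SVP in the gas phase came out 1.1 kcal/mol too high, which counts as a hit.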